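A forecaster working blind could see the structures, the bonds that change, the level and the medium; it could see no number of the calculation. The reaction as drawn is `C[C:3](=[O:5])[N:1](C)[SiH2:6]c1cccc(Cl)c1>>C/[C:3]([O:5][SiH2:6]c1cccc(Cl)c1)=[N:1]\C`.

The step drawn here, read from left to right, is a 1,3-shift of a silyl group from nitrogen to oxygen.

On the left, Si6 is bonded to N1 and carries two hydrogens and a chlorinated aryl ring. N1 also bears a methyl group and is joined to C3. C3 carries a methyl group and a double bond to O5. On the right, Si6 is bonded to O5, and N1 is doubly bonded to C3. Si6-O5 forms and Si6-N1 breaks. N1-C3 rises to a double bond and C3-O5 drops to a single bond.

From these structures the forecaster pictured silicon bridging N1 and O5 at once in the transition state. Silicon was thought to tolerate such bridging well. The forecaster reasoned that the nitrogen lone pair would be delocalised into the carbonyl and that O5 would lie within easy reach of the silyl group. It reasoned that the chlorinated aryl ring would make silicon a little more electrophilic, but it judged that effect on the barrier to be small. The two hydrogens on silicon were expected to lower the cost of bridging. The forecaster judged the silicon-nitrogen and silicon-oxygen bonds to be of comparable strength (probably a mistake, as silicon-oxygen bonds are usually markedly stronger) and the amide and imidate forms to be close in energy. It concluded that the transition state should be central. The breaking silicon-nitrogen bond was expected to be stretched, and the forming silicon-oxygen bond was expected to be still long by a similar margin. The forecaster argued that the cost of the bridged arrangement and the loss of amide conjugation would set the barrier.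

The calculation takes up the geometry with the bond to nitrogen. The optimised reactant has an Si6-N1 distance of 1.80 Å at the reactant end of the path, and the optimised transition state has an Si6-N1 distance of 2.05 Å at the transition state. The forecast of 2.05 Å for Si6-N1 turned out exactly right, which counts as a hit.

The bond to oxygen is the next question: the optimised product has an Si6-O5 distance of 1.72 Å at the product end of the path, and the transition state has an Si6-O5 distance of 1.90 Å at the transition state. The forecast of 2.02 Å for Si6-O5 turned out 0.12 Å too long, which counts as a hit.

This structure has a single imaginary frequency of 208i cm-1. Si6-N1 makes up 57% of the stretching of the two forming and breaking bonds in the imaginary mode, and Si6-O5 makes up 43% of the stretching of the two forming and breaking bonds in the imaginary mode. The path runs in one stage.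

The electronic structure of the same point comes next. By bond order is meant the Wiberg bond order in the IAO basis, by charge the IAO charge, at B3LYP-D3(BJ)/def2-SVP. The two bonds to silicon show a bond order of 0.48 for Si6-O5 at the transition state and a bond order of 0.43 for Si6-N1. The two bonds from C3 show a bond order of 1.57 for N1-C3 and a bond order of 1.25 for C3-O5.

The charges are read in pairs along the path. On N1 the path opens with a charge of -0.43 e on N1 at the reactant end of the path and reaches a charge of -0.34 e on N1 at the transition state. On O5 it opens with a charge of -0.49 e on O5 at the reactant end of the path and reaches a charge of -0.54 e on O5 at the transition state. On Si6 it opens with a charge of 0.88 e on Si6 at the reactant end of the path and reaches a charge of 0.92 e on Si6 at the transition state.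

How far have the bonds come? Si6-O5 has made 63% of its change in bond order, and Si6-N1 has made 49% of its change in bond order. On average the two forming and breaking bonds stand at 56% of their change in bond order. The blind forecast that the transition state would be central holds: the transition state is central.

The energies remain. Energies are given in electronic energy at ωB97M-V/def2-TZVP//B3LYP-D3(BJ)/def2-SVP in the gas phase and a barrier is counted from the minimum at the reactant end of the path, unless something else is named. The two ends of the step are separated by a reaction energy of 3.8 kcal/mol at ωB97M-V/def2-TZVP//B3LYP-D3(BJ)/def2-SVP in the gas phase, in electronic energy, between the minima at the two ends of the path. At this level the amide and imidate forms lie somewhat further apart in energy than the forecaster expected. The climb to the transition state comes out as an 11.5 kcal/mol barrier at ωB97M-V/def2-TZVP//B3LYP-D3(BJ)/def2-SVP in the gas phase, in electronic energy, above the minimum at the reactant end of the path. The blind forecast of 23.0 kcal/mol for the barrier in electronic energy above the minimum at the reactant end of the path at ωB97M-V/def2-TZVP//B3LYP-D3(BJ)/def2-SVP in the gas phase turned out 11.5 kcal/mol too high.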